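The forecaster pictured a bridge on seeing `C[SiH2:7][C:6](c1ccc(F)cc1)=[O:9]>>C[SiH2:7][O:9][C:6]c1ccc(F)cc1`. Silicon would span the carbonyl bond in a three-membered arrangement of Si7, C6 and O9. The step drawn here, read from left to right, is a 1,2-shift of silicon from carbon to oxygen in an acylsilane.

I read the drawing myself now. On the left, Si7 carries a methyl group and two hydrogens, and it is bonded to C6. C6 carries a benzene ring and a double bond to O9. The ring has fluorine para to C6. On the right, Si7 sits on O9. C6 now holds only the ring and O9. So Si7-O9 forms and Si7-C6 breaks. That much is settled by the drawing alone.

Next comes the forecaster's argument. I follow it one link at a time. The forecaster reasoned that the silicon-oxygen bond gained should be much stronger than the silicon-carbon bond given up. It reasoned that this gain would make the shift feasible at all. The forecaster judged that the product would still be a carbene. The forecaster concluded that this carbene should sit above the acylsilane in enthalpy. An uphill step of that kind should have a transition state resembling the product. The silicon-carbon bond should be stretched there, and the silicon-oxygen bond should already be close to its final length. The barrier should lie somewhat above the reaction enthalpy. The forecaster concluded that the transition state would be late. It guessed a figure for the barrier and a distance for each of the two bonds.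

Now I turn to the calculation. I take the geometry at the top of the path. The saddle point comes with a single imaginary frequency of 135i cm-1.

I start with the breaking bond. Its starting value is Si7-C6 at 1.95 Å at the reactant end of the path. At the saddle point the calculation has Si7-C6 at 2.05 Å at the transition state. The forecast of 2.20 Å for Si7-C6 proved 0.15 Å too long, which counts as a hit.

Now the bond that forms. The end of the path has Si7-O9 at 1.73 Å at the product end of the path. The optimised structure at the saddle point has Si7-O9 at 1.83 Å at the transition state. The forecast of 1.90 Å for Si7-O9 proved 0.07 Å too long, which counts as a hit.

Both distances are in hand. How high is the climb? Here the level is ωB97M-V/def2-TZVP//B3LYP-D3(BJ)/def2-SVP in the gas phase, energies are told in enthalpy and a barrier is measured from the minimum at the reactant end of the path, save where something else is named. I begin with the two ends. They lie apart by a reaction energy of 25.1 kcal/mol between the minima at the two ends of the path, in enthalpy at ωB97M-V/def2-TZVP//B3LYP-D3(BJ)/def2-SVP in the gas phase. The top of the path stands at a barrier of 27.9 kcal/mol above the minimum at the reactant end of the path, in enthalpy at ωB97M-V/def2-TZVP//B3LYP-D3(BJ)/def2-SVP in the gas phase. The blind forecast of 30.0 kcal/mol for the barrier in enthalpy above the minimum at the reactant end of the path at ωB97M-V/def2-TZVP//B3LYP-D3(BJ)/def2-SVP in the gas phase proved 2.1 kcal/mol too high.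

I still owe the shape of the saddle point. Where do the electrons go on the way up? Bond orders are Wiberg bond orders in the IAO basis and charges are IAO charges, at B3LYP-D3(BJ)/def2-SVP. On Si7 I set a charge of 0.71 e on Si7 at the reactant end of the path beside a charge of 0.95 e on Si7 at the transition state. On O9 the pair is a charge of -0.40 e on O9 at the reactant end of the path and a charge of -0.49 e on O9 at the transition state. On C6 I find a charge of 0.12 e on C6 at the reactant end of the path and then a charge of 0.03 e on C6 at the transition state.

Next, the motion across the top. Of the stretching of the two forming and breaking bonds in the imaginary mode, Si7-C6 makes up 65%.

Then the bond orders at the saddle point. The two bonds in play show a bond order of 0.44 for Si7-O9 at the transition state and a bond order of 0.50 for Si7-C6. The carbonyl bond stands at a bond order of 1.51 for C6-O9.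

How far has each bond come? Si7-O9 stands at 62% of its change in bond order. I put the second bond beside it. Si7-C6 stands at 46% of its change in bond order. Si7-O9 is further along than Si7-C6 at the transition state. The pair shows a synchronicity of 0.85 at the transition state. One figure remains for the two of them. On average the two forming and breaking bonds stand at 54% of their change in bond order at the transition state. The blind forecast that the transition state would be late does not hold: the saddle point is central.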